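What do the drawn structures give away, and what has to be asked of a calculation? The reactant is `C=[CH:1][O:3][NH:6]N`. C1 is the inner carbon of a vinyl group and is bonded to O3. O3 is bonded to N6, and N6 carries one hydrogen and an amino group. In the product `C=[CH:1][N@@H+:6](N)[O-:3]` the vinyl group sits on N6, which now bears a formal positive charge, and O3 bears a formal negative charge while staying attached to N6. Two bonds change. N6-C1 forms. C1-O3 breaks. N6 and O3 are neighbours throughout, so the reacting atoms make a ring of three at the transition state.

From the structures alone, what would one expect? The forecaster reasoned that a three-centre shift of an alkene carbon should be costly. It reasoned that building separated charges with no surroundings to steady them should add to the cost and should push the transition state toward the product side. The forecaster argued that the lone pair on N6 would attack C1 before O3 departs, since loss of O3 alone would leave a vinyl cation. The forecaster pictured a phase of bond making and then a phase of cleavage.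

To test any of this, a convention is needed: what follows is electronic energy at B3LYP-D3(BJ)/def2-SVP in the gas phase wherever nothing else is named, with each barrier counted from the minimum at the reactant end of the path. A word on the second yardstick as well: bond orders are Wiberg bond orders in the IAO basis.

Where do the atoms stand at the start of the stretch, and what has already been paid? The calculation gives that at 1% of the stretch of the path in which the bonds change the electronic energy at B3LYP-D3(BJ)/def2-SVP in the gas phase is 17.0 kcal/mol above the minimum at the reactant end of the path, with N6-C1 at 2.10 Å (bond order 0.03), C1-O3 at 1.38 Å (1.00).

How high is the top? The calculation gives a 59.6 kcal/mol barrier in electronic energy above the minimum at the reactant end of the path at B3LYP-D3(BJ)/def2-SVP in the gas phase. On the same geometries it gives a 57.1 kcal/mol barrier in electronic energy above the minimum at the reactant end of the path at ωB97M-V/def2-TZVP//B3LYP-D3(BJ)/def2-SVP in the gas phase. On the height, the blind forecast of 46.0 kcal/mol for the barrier in electronic energy above the minimum at the reactant end of the path at B3LYP-D3(BJ)/def2-SVP in the gas phase came out 13.6 kcal/mol too low.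

Where along the stretch is that top? According to the calculation, the transition state comes at 68% of the stretch of the path in which the bonds change. On its position, the blind forecast that the transition state would be late holds: judged by how far the bond changes have come, the transition state is late.

How do the two bonds compare at that place? The calculation finds that at the transition state, C1-O3 is less advanced than N6-C1. The midpoints of the two changes can be asked for too: N6-C1 is half changed at 56% of the stretch of the path in which the bonds change, and C1-O3 is half changed at 66% of that stretch. On the sequence, the blind forecast that N6-C1 would change before C1-O3 along the path has the numbers leaning in its favour: they put N6-C1 ahead, though not by enough on every measure for a firm call.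

What remains of the ring of three once the top is passed? The thing to look at is the pair of distances from C1 to its two partners, with the bond orders beside them. The calculation gives that at 77% of the stretch of the path in which the bonds change the electronic energy at B3LYP-D3(BJ)/def2-SVP in the gas phase is 57.9 kcal/mol above the minimum at the reactant end of the path, with N6-C1 at 1.53 Å (bond order 0.78), C1-O3 at 1.71 Å (0.41).

One question is left, whether the changes fall into separate phases. On the shape of the path, the blind forecast that the path would run in two stages does not hold: along the path the bonds change in one stage.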